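Start with the reactant as drawn, `N[CH:5]([CH:2]=[O:7])[CH:8](N)[CH3:1]`. C5 carries an amino group and the aldehyde carbon C2, whose oxygen is O7. Its neighbour C8 carries a second amino group and the methyl carbon C1, and H1 is one of the methyl hydrogens. The products are `N/[CH:5]=[CH:2]\[OH:7]` and `N[CH:8]=[CH2:1]`. To get there, O7-H1 forms, C1-H1 breaks and C5-C8 breaks. C8-C1 rises to a double bond, C5-C2 rises to a double bond, and C2-O7 drops to a single bond. The six atoms H1, C1, C8, C5, C2 and O7 make up the ring of the transition state. One molecule becomes two, an enol with an amino group and an enamine.

What would one expect from the drawing alone? The forecaster reasoned that the amino group on C8 should help the new enamine double bond and should weaken the central carbon-carbon bond. It thought that the amino group on C5 would do the same for the enol double bond. The forecaster judged that a plain methyl hydrogen would be a poor one to hand over, so it expected the hydrogen transfer to be the costly part. It expected fragmentations of this type to be very demanding when they lack such groups, and it guessed that the two amino groups would bring the barrier down noticeably. On the sequence, the forecaster pictured the hydrogen moving across first, and it thought that only then would the carbonyl carbon push the central bond apart. It expected the transition state to sit midway, because it thought that the cost of fragmenting would be balanced by what the amino groups give to the products. The forecaster assumed that a rearrangement of six atoms in a ring would pass over one saddle with nothing in between.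

Now along the path. Two conventions come with it: bond orders are Wiberg bond orders in the IAO basis and charges are IAO charges, and energies are given in electronic energy at B3LYP-D3(BJ)/def2-SVP in the gas phase, unless something else is named, and a barrier is counted from the minimum at the reactant end of the path.

The place to look at the start is the central bond and the distance from H1 to the oxygen. The calculation gives this starting position: 1% into the stretch of the path in which the bonds change, the electronic energy at B3LYP-D3(BJ)/def2-SVP in the gas phase stands at 11.9 kcal/mol above the minimum at the reactant end of the path; O7-H1 is 2.37 Å long (bond order 0.01), C1-H1 is 1.10 Å long (0.95), C5-C8 is 1.78 Å long (0.78).

The next thing to watch is the hydrogen and its two partners. According to the calculation, along the path C1-H1 and O7-H1 change together. How does the central bond stand relative to that pair? On the sequence: the blind forecast that C1-H1 would change before C5-C8 along the path does not hold: along the path C1-H1 lags behind C5-C8.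

Where is the top? The calculation puts a 35.4 kcal/mol barrier in electronic energy above the minimum at the reactant end of the path at B3LYP-D3(BJ)/def2-SVP in the gas phase on this path, and beside it a 46.6 kcal/mol barrier in electronic energy above the minimum at the reactant end of the path at ωB97M-V/def2-TZVP//B3LYP-D3(BJ)/def2-SVP in the gas phase. On the height: the blind forecast of 48.0 kcal/mol for the barrier in electronic energy above the minimum at the reactant end of the path at B3LYP-D3(BJ)/def2-SVP in the gas phase came out 12.6 kcal/mol too high. On the position of the top: the blind forecast that the transition state would be central holds: judged by how far the bond changes have come, the transition state is central.

Beyond the top, the question is where H1 has ended up and how far apart the two fragments are. By the calculation, 99% into the stretch of the path in which the bonds change, the electronic energy at B3LYP-D3(BJ)/def2-SVP in the gas phase stands at 23.4 kcal/mol above the minimum at the reactant end of the path; O7-H1 is 1.01 Å long (bond order 0.73), C1-H1 is 1.78 Å long (0.12), C5-C8 is 3.04 Å long (0.02).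

That leaves the shape of the path: the blind forecast that the path would run in one stage holds: the path has a single stage.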